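The forecaster's first thought, as I retell it: this should be a loss of dihydrogen across two neighbouring carbons. I start from `CC(C)(CN)[CH2:5][CH:9]=O`. C9 is the aldehyde carbon and carries H9. C5 sits next to it and carries H5. On the other side of C5 stands a quaternary carbon with two methyl groups and an aminomethyl arm. The products are `CC(C)(CN)[CH:5]=[C:9]=O` and `[H][H]`. I commit to the bookkeeping. C5-H5 breaks. C9-H9 breaks. H5-H9 forms. The reacting atoms C5, H5, H9 and C9 make a ring of four atoms at the transition state.

Now the forecaster's reasoning toward a barrier. The forecaster reasoned that a four-centre elimination should be costly. It reasoned that the two hydrogens would have to come within bonding reach of each other while their bonds to carbon were still largely in place. The overlap for the new bond between the hydrogens was expected to be poor. The forecaster judged that the methyl groups and the aminomethyl arm would be too remote to help or to take part. A barrier near the top of the range for unimolecular decay of simple carbonyl compounds was therefore expected.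

Next the look of the saddle point. The forecaster assumed that the products would lie above the reactant in energy, and it concluded that the transition state should resemble the products. The bond between the two hydrogens was expected to be close to complete. The bond from C9 to H9 was expected to be stretched a good way past its normal length. The transition state was expected to be late.

That is the forecast. I turn to the calculation, geometry to begin with.

I take the new bond as my opening question. How close are the two hydrogens at the saddle point? The optimised structure has an H5-H9 distance of 1.04 Å at the transition state, against an H5-H9 distance of 0.76 Å at the product end of the path. On this distance, the blind forecast of 1.02 Å for H5-H9 at the transition state was 0.02 Å too short, which counts as a hit.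

Then the aldehyde hydrogen. It starts from a C9-H9 distance of 1.12 Å at the reactant end of the path. At the saddle point I find a C9-H9 distance of 1.32 Å at the transition state. The forecast of 1.55 Å for C9-H9 was 0.23 Å too long.

The other carbon-hydrogen bond still needs a look. In the calculation, C5-H5 at the transition state, 1.75 Å, is longer than C9-H9, 1.32 Å.

Is this a true saddle point? The frequency analysis shows a single imaginary frequency of 1415i cm-1. As for what moves in that mode, of the stretching of the three forming and breaking bonds in the imaginary mode, H5-H9 makes up 58%.

Now the height. One convention before any energy: unless something else is named, an energy here is an electronic energy at ωB97M-V/def2-TZVP on geometries from B3LYP-D3(BJ)/def2-SVP in the gas phase, and a barrier is counted from the minimum at the reactant end of the path. The climb comes out as a barrier of 86.7 kcal/mol in electronic energy above the minimum at the reactant end of the path at ωB97M-V/def2-TZVP//B3LYP-D3(BJ)/def2-SVP in the gas phase. For the height, then, the blind forecast of 84.0 kcal/mol for the barrier in electronic energy above the minimum at the reactant end of the path at ωB97M-V/def2-TZVP//B3LYP-D3(BJ)/def2-SVP in the gas phase was 2.7 kcal/mol too low. The two ends of the path are separated by a reaction energy in electronic energy between the minima at the two ends of the path at ωB97M-V/def2-TZVP//B3LYP-D3(BJ)/def2-SVP in the gas phase that comes to 33.1 kcal/mol.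

How far along is each bond at the top? I need a definition here: the bond orders are of Wiberg's kind, in the IAO basis and the charges are IAO charges, at B3LYP-D3(BJ)/def2-SVP. I go bond by bond. C5-H5 stands at 76% of its change in bond order at the transition state. C9-H9 stands at 44% of its change in bond order. H5-H9 stands at 28% of its change in bond order. By this measure, that bond is further from complete than the forecaster expected. And over the whole set, on average the three forming and breaking bonds stand at 49% of their change in bond order. Where the saddle point sits on the path: the blind forecast that the transition state would be late does not hold: the transition state is central.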